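On seeing `O=[c:1]1[o:4][c:9](-c2ccccc2)[n:6][n:2]1C1CC1>>O=[C:1]=[O:4].c1ccc([C:9]#[N+:6][N-:2]C2CC2)cc1`, the forecaster thought of a five-membered ring that would come apart into two molecules. The step drawn here, read from left to right, is a loss of carbon dioxide from a 1,3,4-oxadiazol-2(3H)-one to a nitrile imine. The ring as drawn runs through C1, O4, C9, N6 and N2 and closes back on C1. C1 carries the exocyclic oxygen, C9 carries the phenyl group, and N2 carries the cyclopropyl group. The drawn products are `O=[C:1]=[O:4]` and `[C:9](#[N+:6][N-:2]C1CC1)c1ccccc1`, so the bonds C9-O4 and N2-C1 must break. C1 and O4 stay joined and end up in the carbon dioxide, where C1-O4 gains double-bond character. C9, N6 and N2 stay joined in the nitrile imine, which keeps the phenyl group on C9 and the cyclopropyl group on N2, and C9-N6 rises to a triple bond.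

The forecaster reasoned that the ring of the reactant would enjoy some stabilization. It judged the nitrile imine to be a high-energy dipole. The forecaster concluded that the electronic reaction energy should be clearly uphill, and it inferred a figure for the barrier from that. The forecaster judged C9-O4 to be the weaker and more polar of the two breaking bonds. Its stretching should build the nitrile imine directly, so that bond should be strongly stretched at the transition state. The forecaster argued that N2-C1 would keep amide-like conjugation longer, and it expected a stretch of lesser extent for that bond. Both bonds should be substantially elongated at the transition state, and the profile should be uphill. The forecaster concluded that the transition state would therefore resemble the products and be late.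

The energies come next, under one convention: energies are given in electronic energy at ωB97M-V/def2-TZVP//B3LYP-D3(BJ)/def2-SVP in the gas phase, unless something else is named, and a barrier is counted from the minimum at the reactant end of the path. The overall step carries a reaction energy in electronic energy between the minima at the two ends of the path at ωB97M-V/def2-TZVP//B3LYP-D3(BJ)/def2-SVP in the gas phase that comes to 47.6 kcal/mol. For the climb the calculation gives a barrier in electronic energy above the minimum at the reactant end of the path at ωB97M-V/def2-TZVP//B3LYP-D3(BJ)/def2-SVP in the gas phase that comes to 61.3 kcal/mol. The blind forecast of 38.0 kcal/mol for the barrier in electronic energy above the minimum at the reactant end of the path at ωB97M-V/def2-TZVP//B3LYP-D3(BJ)/def2-SVP in the gas phase came out 23.3 kcal/mol too low.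

The optimised structure at the transition state has a single imaginary frequency of 222i cm-1. C9-O4 makes up 71% of the stretching of the two breaking bonds in the imaginary mode, and N2-C1 makes up 29% of the stretching of the two breaking bonds in the imaginary mode.

Now the geometry of the two breaking bonds. The carbon-oxygen bond starts from C9-O4 at 1.36 Å at the reactant end of the path and reaches C9-O4 at 2.47 Å at the transition state. The forecast of 2.05 Å for C9-O4 came out 0.42 Å too short. The other breaking bond goes from N2-C1 at 1.37 Å at the reactant end of the path to N2-C1 at 1.67 Å at the transition state. The forecast of 1.80 Å for N2-C1 came out 0.13 Å too long, which counts as a hit.

What remains is the look of the transition state, and for that question the bond orders are of Wiberg's kind, in the IAO basis and the charges are IAO charges, at B3LYP-D3(BJ)/def2-SVP. The bond order of N2-C1 at the transition state, 0.60, is larger than that of C9-O4, 0.11. Elsewhere in the ring the computed structure has a C9-N6 bond order of 2.19 at the transition state, a C1-O4 bond order of 1.59 and an N6-N2 bond order of 1.27. Measured along each breaking bond, C9-O4 has covered 89% of the way to its product bond order, and N2-C1 has covered 48% of the way to its product bond order. On average the two breaking bonds stand at 69% of their change in bond order. The path runs in one stage. The blind forecast that the transition state would be late holds: the saddle point is late.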